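The path starts at its reactant end, where every bond still has its drawn order, with the labelled ring `CC(C)[C:4]1=[CH:1][CH2:3][CH:5]=[C:2](C)[CH2:7]1`. The whole step as drawn is `CC(C)[C:4]1=[CH:1][CH2:3][CH:5]=[C:2](C)[CH2:7]1>>CC(C)[c:4]1[cH:1][cH:3][cH:5][c:2](C)[cH:7]1.[H][H]`. The step drawn here, read from left to right, is a loss of dihydrogen from a cyclohexa-1,4-diene to an arene.

The reactant is a six-membered carbon ring, and its ring atoms run C4, C1, C3, C5, C2, C7 and back to C4. Two ring bonds are drawn double: C4-C1 and C5-C2. The two remaining ring carbons of interest, C3 and C7, are methylene carbons, each bearing two hydrogens. They stand opposite each other across the ring, and each lies between the two double bonds. One hydrogen on each is named here after its carbon: H3 on C3 and H7 on C7. The molecule is neutral and holds only carbon and hydrogen.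

The products are `C[c:2]1[cH:5][cH:3][cH:1][c:4](C(C)C)[cH:7]1`, a benzene ring with a methyl group and an isopropyl group, and `[H][H]`. Reading the two sides against each other gives the changes. H3-H7 forms, H3-C3 breaks and C7-H7 breaks. Each of C3 and C7 keeps one hydrogen and stays in the ring. The two carbons that give up hydrogen are bonded to each other through no direct ring bond, so the new bond joins two hydrogens from opposite ends of the ring. The ring bonds change as well: C3-C1, C3-C5, C2-C7 and C7-C4 gain double-bond character, while C4-C1 and C5-C2 give up part of theirs. All six ring bonds of the product are drawn alike.

The substituents stand next to one of the reacting carbons. The isopropyl group is on C4 and the methyl group is on C2, and C7 lies between these two substituted carbons. Both ring neighbours of C7 therefore carry a carbon group. The ring neighbours of C3 are C1 and C5, and each of these bears one hydrogen. The two groups keep their places in the product, where they stand meta to each other across C7. Their bonds to the ring stand outside the set of changing bonds.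

A bond's progress is the share made of its change in Wiberg bond order from end to end of the path; the energies, electronic, in the gas phase, at B3LYP-D3(BJ)/def2-SVP, count from the minimum at the reactant end of the path. The barrier comes to 46.2 kcal/mol, the reaction energy to -1.7 kcal/mol. At the saddle point H3-H7 measures 1.03 Å (bond order 0.43), H3-C3 measures 1.51 Å (bond order 0.46) and C7-H7 measures 1.50 Å (bond order 0.46). On the mean the three forming and breaking bonds have come 48% of their way at the saddle point; the 92 steps of its class computed alike show a median of 48%, eight of ten between 46% and 48%: this step lies at the upper edge of that span, within a point of its end. Up to a reaction energy of -2.5 kcal/mol, their median, these steps make up the more downhill half, with saddle points at a median of 47%; the other half at 48%: within a point of each other: in this class the two halves do not part; this step is of the less downhill half. Three classes computed alike, in the order of their median reaction energies, each with that median and with the median of how far the bonds have come at its saddle points: an intramolecular Diels-Alder reaction, 342 steps: -36.4 kcal/mol, 35%; a transfer of two hydrogens from formic acid to an imine, drawn as one step, 84 steps: -19.2 kcal/mol, 50%; this step's class, 92 steps: -2.5 kcal/mol, 48%. Eight of ten or more of the steps of this step's class keep within 2 points of its median; allow for as much on a next step of the class.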